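Which bonds have to be made and broken? Read them off `C[Si](C)(C)C/[N:7]=[CH:4]/[N:6](C)[C:8](C)=O>>C[Si](C)(C)C[N:7]([C:8](C)=O)/[CH:4]=[N:6]/C`: C8-N7 forms and C8-N6 breaks. The step drawn here, read from left to right, is a 1,3-shift of an acyl group between the two nitrogens of an amidine.

Now take the reactant and see what each label carries. What is its backbone? It is the chain of three atoms N6, C4 and N7. C4 is a carbon with one hydrogen on it, joined to N6 by a single bond and to N7 by a double bond. What sits on N7? A trimethylsilylmethyl group: a methylene carbon joined to N7 and to a silicon atom, and that silicon bears three methyl groups. What sits on N6? Two carbons beside C4: a methyl group and C8. And C8 itself? It is the carbonyl carbon of an acetyl group, with a double bond to its oxygen and a methyl group of its own.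

Two bond orders change as well. N6-C4 rises to a double bond, and C4-N7 drops to a single bond. The acetyl group crosses whole: C8 keeps its oxygen and its methyl group. What is new in the product? N7 now bears C8, C4 and the methylene carbon, all by single bonds, and N6 bears its methyl group and the double bond to C4. Neither molecule holds a ring as drawn, and the silicon atom has the same four carbons on both sides.

On geometries from B3LYP-D3(BJ)/def2-SVP throughout: electronic energies in the gas phase, with barriers from the reactant at its lowest located minimum. 37.6 kcal/mol at B3LYP-D3(BJ)/def2-SVP, 38.9 kcal/mol at B3LYP-D3(BJ)/def2-TZVP: this step's barrier moves by +1.3 kcal/mol between the two. Over 30 steps of the class, computed alike, that change has a median of +0.2 kcal/mol; its middle eight tenths run from -0.4 kcal/mol to +0.9 kcal/mol: this step lies over the upper end of that span. A small median move, +0.2 kcal/mol: on a next step of this class computed alike allow for 0.7 kcal/mol around the barrier at B3LYP-D3(BJ)/def2-SVP with the median added: so near the sum came to the barrier at B3LYP-D3(BJ)/def2-TZVP in eight of ten or more of these steps. Held against this step: the sum, 37.8 kcal/mol, lies 1.1 kcal/mol from the barrier at B3LYP-D3(BJ)/def2-TZVP, 38.9 kcal/mol: outside the allowance.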